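Student: If I see only the two drawn structures of this ring contraction, how high a barrier and what kind of transition state do they point to, and how does that compare with the calculation?

Tutor: Let us begin where a forecaster began who had nothing but the drawings. On seeing them, the forecaster thought of a carbon atom swinging across a ring. The reactant `C[C:6]1=[C:4](N)[C:8](=O)[CH:9]=N1` is a five-membered ring made of C6, C4, C8, C9 and the ring nitrogen. C6 carries a methyl group, C4 an amino group, and C8 is the carbonyl carbon. The product `C[C:6]1([C:4](N)=[C:8]=O)N=[CH:9]1` is a three-membered ring made of C6, C9 and the nitrogen, and the C4 and C8 atoms now hang outside that ring as a ketene that still bears the amino group. To get from one drawing to the other, C8-C9 breaks and C6-C9 forms. C9 stays bonded to the nitrogen throughout, so it moves from one end of the C6, C4, C8 chain to the other.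

From there the forecaster reasoned about cost. It reasoned that the reactant would give up the conjugation of its ring. The small ring with its cumulated side chain was expected to lie high above the starting material. The forecaster thought that the amino group would help the developing ketene and that the methyl group would give some support to C6. It judged that neither should make up for what is given up. The forecaster concluded that the transition state should therefore be late, with the old bond of C9 stretched a long way and the new one already taking shape. On the lengths, it reasoned that the starting gap between C6 and C9 would follow from the geometry of the reactant's ring. The forecaster expected this gap to have closed only in part on the way to the product. The breaking bond was expected to be somewhat the longer of the two. For the barrier, the forecaster expected a high value for a shift that builds a three-membered ring and undoes conjugation in one move.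

Now to the calculation, starting with geometry. At the saddle point the reacting atoms C6, C4, C8 and C9 form a ring of four atoms, and the path has a single stage. The new bond comes first in our walk through the structure: the optimised saddle point has a C6-C9 distance of 1.66 Å at the transition state, against a C6-C9 distance of 1.46 Å at the product end of the path. For this contact, the blind forecast of 1.95 Å for C6-C9 at the transition state was 0.29 Å too long. Turn next to the bond that C9 leaves. It starts from a C8-C9 distance of 1.52 Å at the reactant end of the path and is found with a C8-C9 distance of 2.06 Å at the transition state. The forecast of 2.10 Å for C8-C9 was 0.04 Å too long, which counts as a hit.

Lengths alone do not say how much bonding is left, so we look at bond orders, with one word on definitions: bond orders are Wiberg bond orders in the IAO basis and charges are IAO charges, at B3LYP-D3(BJ)/def2-SVP. The computed saddle point shows a bond order of 0.64 for C6-C9 at the transition state and a bond order of 0.34 for C8-C9. The chain that becomes the ketene has a bond order of 1.39 for C8-C4 and a bond order of 1.09 for C4-C6. Expressed as progress, on average the two forming and breaking bonds stand at 64% of their change in bond order. As to where the saddle point sits on the path, the blind forecast that the transition state would be late holds: the transition state is late.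

Only the energies remain, and they need a convention: energies are given in electronic energy at M06-2X/def2-TZVP//B3LYP-D3(BJ)/def2-SVP in the gas phase, unless something else is named, and a barrier is counted from the minimum at the reactant end of the path. Between the two ends the calculation finds a reaction energy in electronic energy between the minima at the two ends of the path at M06-2X/def2-TZVP//B3LYP-D3(BJ)/def2-SVP in the gas phase that comes to 43.5 kcal/mol. For the climb itself, two other functionals can be consulted on the same structures, giving a barrier of 73.6 kcal/mol in electronic energy above the minimum at the reactant end of the path at B3LYP-D3(BJ)/def2-SVP in the gas phase and a barrier of 73.1 kcal/mol in electronic energy above the minimum at the reactant end of the path at ωB97M-V/def2-TZVP//B3LYP-D3(BJ)/def2-SVP in the gas phase. The reference value is a barrier of 71.8 kcal/mol in electronic energy above the minimum at the reactant end of the path at M06-2X/def2-TZVP//B3LYP-D3(BJ)/def2-SVP in the gas phase. Set against that number, the blind forecast of 52.0 kcal/mol for the barrier in electronic energy above the minimum at the reactant end of the path at M06-2X/def2-TZVP//B3LYP-D3(BJ)/def2-SVP in the gas phase was 19.8 kcal/mol too low.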